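The forecaster saw the drawn structures, the list of bonds that change, and the level and medium of the calculation. It saw no energy, no length and no bond order. The step it had before it is `C[C:7]1(C)[O:9][NH:6][NH:5][CH2:4]1>>C[C:7](C)=[CH2:4].[H]/[N:5]=[NH+:6]/[O-:9]`.

What do the structures say? The reactant `C[C:7]1(C)[CH2:4][NH:5][NH:6][O:9]1` is a ring of five atoms: C7, O9, N6, N5 and C4. C7 bears two methyl groups, and C4 is a methylene carbon. C4-N5 breaks and C7-O9 breaks in the same step, while C7-C4 and N6-N5 go from single to double bonds. The ring falls apart into the alkene `C=C(C)C` and a fragment of three atoms, `[H]/[N:5]=[NH+:6]/[O-:9]`, drawn with a positive formal charge on N6 and a negative one on O9.

How high would the barrier be, and where on the path would the transition state lie? The forecaster reasoned that two ordinary single bonds are traded for one carbon-carbon pi bond and a charge-separated fragment. It expected the products to lie well above the reactant. On that ground the forecaster concluded that the transition state should come late, and that the barrier should be large.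

How would the two breaking bonds stand at the transition state? The forecaster argued that loosening the carbon-oxygen bond would put positive character on a carbon that two methyl groups should stabilise, and that oxygen would take up the electron density with ease. It thought that the methylene end would give up its bond to nitrogen less readily, and that nitrogen would carry charge less well than oxygen. The forecaster therefore expected the carbon-oxygen distance to be the longer of the two, with the carbon-nitrogen bond still partly intact.

Now the geometry of the calculation. The ring begins with C4-N5 at 1.46 Å at the reactant end of the path and C7-O9 at 1.46 Å. At the saddle point, where the reacting atoms form a ring of five, the calculation gives lengths of 2.01 Å for C4-N5 and 2.06 Å for C7-O9 at the transition state.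

How much bonding is left there? A word on the measures: the charges are IAO charges and the bond orders are of Wiberg's kind, in the IAO basis, at B3LYP-D3(BJ)/def2-SVP. The calculation gives a C4-N5 bond order of 0.49 at the transition state and a C7-O9 bond order of 0.37. Of the bonds that stay, it gives a C7-C4 bond order of 1.41, an N6-N5 bond order of 1.30 and an N6-O9 bond order of 1.24. On average the two breaking bonds stand at 55% of their change in bond order. The calculation also gives a synchronicity of 0.93 at the transition state, and along the path the bonds change in one stage.

Where does the charge go? On the two carbon atoms the calculation finds 0.23 e on C7 at the reactant end of the path and -0.16 e on C4. At the saddle point it finds 0.10 e on C7 at the transition state and -0.27 e on C4. The forecaster's guess that C7 would gain positive character does not hold on these charges: that carbon becomes less positive. For oxygen the pair of values is -0.33 e on O9 at the reactant end of the path and -0.39 e on O9 at the transition state.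

What does the step cost? For what comes next, energies are given in electronic energy at ωB97M-V/def2-TZVP//B3LYP-D3(BJ)/def2-SVP in the gas phase, unless something else is named, and a barrier is counted from the minimum at the reactant end of the path. The calculation gives a barrier of 45.5 kcal/mol in electronic energy above the minimum at the reactant end of the path at ωB97M-V/def2-TZVP//B3LYP-D3(BJ)/def2-SVP in the gas phase. Between the ends of the path it gives a reaction energy of 15.8 kcal/mol in electronic energy between the minima at the two ends of the path at ωB97M-V/def2-TZVP//B3LYP-D3(BJ)/def2-SVP in the gas phase.

The verdicts can now be taken item by item. On the barrier: the blind forecast of 40.0 kcal/mol for the barrier in electronic energy above the minimum at the reactant end of the path at ωB97M-V/def2-TZVP//B3LYP-D3(BJ)/def2-SVP in the gas phase came out 5.5 kcal/mol too low. On the place of the transition state: the blind forecast that the transition state would be late does not hold: this is a central transition state. On the carbon-nitrogen distance: the blind forecast of 1.95 Å for C4-N5 at the transition state came out 0.06 Å too short, which counts as a hit. On the carbon-oxygen distance: the forecast of 2.25 Å for C7-O9 came out 0.19 Å too long.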